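The methyl member is `CO[C@:1]12[CH:3]=[CH:11][C@H:4]([C:7](=O)[O:10]1)[CH:9]=[C:6]2C>>CO[c:1]1[cH:3][cH:11][cH:4][cH:9][c:6]1C.O=[C:7]=[O:10]`, and the trifluoromethyl member is `CO[C@@:1]12[CH:3]=[CH:11][C@@H:4]([C:7](=O)[O:10]1)[CH:9]=[C:6]2C(F)(F)F>>CO[c:1]1[cH:3][cH:11][cH:4][cH:9][c:6]1C(F)(F)F.O=[C:7]=[O:10]`.

One class holds both reactions shown: taken from left to right as drawn, either one is a retro-Diels-Alder loss of carbon dioxide from the bicyclic adduct of a 2-pyrone and an alkyne.

One group separates the two: C6 carries a methyl group in the methyl member and a trifluoromethyl group in the trifluoromethyl member. The left-hand side of each reaction is a single bicyclic molecule. Its six-membered carbon ring runs C1, C3, C11, C4, C9, C6, with drawn double bonds at C11-C3 and C9-C6. A bridge spans the ring: C1 is bonded to O10, O10 to the carbonyl carbon C7, and C7 to C4. C1 also carries the methoxy group. The right-hand side of each reaction is two molecules: carbon dioxide, which holds C7 and O10, and a benzene ring with the methoxy group on C1 and the varied group on C6. Two bonds break, C4-C7 and C1-O10, and the right-hand side has no bond between atoms that are unbonded on the left. O10-C7, single on the left, is a double bond in carbon dioxide. C4-C11, C4-C9, C3-C1 and C1-C6, single on the left, gain double-bond character in the benzene ring. On the left-hand side the varied group is on neither atom of a breaking bond: C6 is next to C1, an end of C1-O10, and C9 stands between C6 and C4, an end of C4-C7. On the right-hand side the group stands next to the methoxy carbon C1.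

At neither level is a structure relaxed again: reactants and products stand as optimised at B3LYP-D3(BJ)/def2-SVP; what is compared throughout is the electronic reaction energy in the gas phase; lower means more negative or less positive, and a lower member is named only where the two differ by more than 1.0 kcal/mol; either member's reaction energy is a difference between the separate, relaxed molecules of the two sides: right-hand side less left-hand side. Taken at B3LYP/def2-SVP, the reaction energy is -51.0 kcal/mol in the methyl member's case and -53.6 kcal/mol in the trifluoromethyl member's; the two differ by 2.6 kcal/mol, with the trifluoromethyl member the lower. At B3LYP-D3(BJ)/def2-SVP the reaction energy of the methyl member is -45.3 kcal/mol and that of the trifluoromethyl member -47.8 kcal/mol; the difference comes to 2.5 kcal/mol, and the lower value belongs to the trifluoromethyl member. Run the trifluoromethyl member's reaction forwards and the methyl member's backwards, on paper: the energy of that exchange is the trifluoromethyl member's reaction energy less the methyl member's. The shifts from B3LYP/def2-SVP to B3LYP-D3(BJ)/def2-SVP are +5.7 kcal/mol (the methyl member) and +5.8 kcal/mol (the trifluoromethyl member); the difference between the two changes by 0.1 kcal/mol, from -2.6 kcal/mol to -2.5 kcal/mol. In this class, where 329 pairs of 247 reactions are counted, this change of level shifts a reaction energy by 5.8 kcal/mol and the difference within a pair by 0.2 kcal/mol, median sizes; in eight pairs out of ten the difference changes by at most 0.4 kcal/mol; 251 pairs can be ranked at B3LYP/def2-SVP, and at B3LYP-D3(BJ)/def2-SVP the ranking is unchanged in 239, reversed in none and lost, as too close, in 12; this pair is one of the pairs counted for the class. For a pair of the class that was not counted, take the difference as it stands at B3LYP/def2-SVP and use that value at B3LYP-D3(BJ)/def2-SVP: eight pairs out of ten stay within 0.4 kcal/mol; in 239 of the 251 ranked pairs the lower member stays the same; a difference changes by 0.2 kcal/mol in the median, a reaction energy on its own shifts by 5.8 kcal/mol: at least twice as much; the accuracy of either level is not what these counts test. This pair: a change of 0.1 kcal/mol in the difference, within the 0.4 kcal/mol that covers eight pairs in ten; at B3LYP/def2-SVP as at B3LYP-D3(BJ)/def2-SVP, the lower reaction energy belongs to the trifluoromethyl member.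

How often such an estimate holds was counted on some computed cases of the class; for further cases it may hold less often.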